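`C[CH:4]=[N+:6]=[N-:1].C[C:3](C=O)=[CH2:7]`

I look at the groups on the reacting atoms first. C4 carries a methyl group and one hydrogen, and it is bonded to N6, which is bonded to the terminal N1. N6 has a formal positive charge and N1 a formal negative charge. N1 carries no substituent at all. On the other molecule, C3 carries a methyl group and a carbonyl group, and a double bond joins it to C7. C7 is a methylene end, with two hydrogens and nothing else besides C3. So the two ends of that double bond differ: C3 has two carbon groups, C7 has none.

Now the reaction as drawn: `C[CH:4]=[N+:6]=[N-:1].C[C:3](C=O)=[CH2:7]>>C[C@@H:4]1[N:6]=[N:1][C@@:3](C)(C=O)[CH2:7]1`

I read the bonds off that. C4 and C7 are apart on the left and joined on the right, so C4-C7 forms. N1 and C3 are apart on the left and joined on the right, so N1-C3 forms. That makes two new bonds. C7-C3 drops to a single bond, and C4-N6 drops to a single bond. N6 and N1 share a double bond in the drawn product, and the formal charges are gone. The product holds a ring of five atoms: C4, N6, N1, C3 and C7. Nothing leaves, since every atom of both partners stands in the product. C3 ends up with four carbon or nitrogen neighbours: its methyl group, its carbonyl group, C7 and N1. C4 keeps its methyl group and its hydrogen.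

The step drawn here, read from left to right, is a 1,3-dipolar cycloaddition of a diazo compound to an alkene.

I fix my terms before I touch any number. Bond orders are Wiberg bond orders in the IAO basis. What follows is electronic energy at B3LYP-D3(BJ)/def2-SVP in the gas phase, with each barrier counted from the complex of the two partners, wherever nothing else is named.

I walk the path from the reactant end, and I watch C4-C7 and N1-C3. The point at 2% of the stretch of the path in which the bonds change has an electronic energy at B3LYP-D3(BJ)/def2-SVP in the gas phase of 3.9 kcal/mol above the complex of the two partners, with 2.64 Å for C4-C7 (bond order 0.08), 2.78 Å for N1-C3 (0.04).

Where does the transition state lie? The transition state is reached at 32% of the stretch of the path in which the bonds change.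

How high does it stand? The calculation gives a 9.5 kcal/mol barrier above the complex of the two partners, in electronic energy at B3LYP-D3(BJ)/def2-SVP in the gas phase. Beside it stands an 11.8 kcal/mol barrier above the complex of the two partners, in electronic energy at ωB97M-V/def2-TZVP//B3LYP-D3(BJ)/def2-SVP in the gas phase.

How far have the two forming bonds come there? Early or late is judged here by the bond orders: on average the two forming bonds have come 28% of their way at the transition state (early under 40%, late over 60%), which makes it early; the place on the way, in per cent of the stretch, is a second measure. The path has a single stage.

Then I go back to C4-C7 and N1-C3. The point at 76% of the stretch of the path in which the bonds change has an electronic energy at B3LYP-D3(BJ)/def2-SVP in the gas phase of 13.2 kcal/mol below the complex of the two partners, with 1.58 Å for C4-C7 (bond order 0.93), 2.05 Å for N1-C3 (0.57). The point at 76% of that stretch is not the path's end: its energy stands 14.5 kcal/mol above the minimum at the product end of the path. The step as a whole carries a reaction energy of -27.7 kcal/mol between the minima at the two ends of the path, in electronic energy at B3LYP-D3(BJ)/def2-SVP in the gas phase. On the same geometries the more reliable ωB97M-V/def2-TZVP gives this step a reaction energy of -36.2 kcal/mol.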